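Each of the two molecules on the left is a ketene: `C[C:1](C)=[C:4]=O` has two methyl groups on C1, and `CCC(C)=[C:3]=[O:8]` has a methyl and an ethyl group on the carbon double-bonded to C3. The whole reaction as drawn is `C[C:1](C)=[C:4]=O.CCC(C)=[C:3]=[O:8]>>CC/C(C)=[C:3]1/[C:1](C)(C)[C:4](=O)[O:8]1`. The step drawn here, read from left to right, is a [2+2] cycloaddition of two ketenes to a 4-alkylidene beta-lactone (the diketene type). In the first ketene, C4 stands between C1 and its oxygen, with a double bond to each. In the second, C3 stands between O8 and the carbon bearing the methyl and ethyl groups, again with a double bond to each. The right side holds a single molecule that contains every atom of both ketenes. Two bonds form, C1-C3 and C4-O8. C1-C4 drops to a single bond, and C3-O8 drops to a single bond. The product has a four-membered ring running C1, C3, O8, C4. C1 is now bonded to four carbons: its two methyl groups, C3 and C4. C4 carries the oxygen it started with as a carbonyl oxygen, and with O8 it makes the ester group of the ring. C3, bonded to O8 in the ring, has its double bond outside the ring, to the carbon bearing the methyl and ethyl groups. All energies are electronic energies in the gas phase; reaction energies are differences between the separate, relaxed molecules of the two sides; one set of geometries, optimised at B3LYP-D3(BJ)/def2-SVP, serves both levels. At B3LYP-D3(BJ)/def2-SVP this step's reaction energy is -35.3 kcal/mol; at B3LYP-D3(BJ)/def2-TZVP it is -28.9 kcal/mol, a shift of +6.4 kcal/mol. Within the class, over 134 counted steps, the shift has its median at +6.4 kcal/mol; +5.9 kcal/mol to +7.2 kcal/mol holds eight of ten; this step, not one of those counted, lies inside that span. As to a further step of the class, add 6.4 kcal/mol to the value at B3LYP-D3(BJ)/def2-SVP, and the result estimates that step's reaction energy at B3LYP-D3(BJ)/def2-TZVP, give or take 0.8 kcal/mol (how far that span reaches from its median); the margin tells how well the one level can stand in for the other in this class, not how accurate either is. On this step -35.3 kcal/mol plus 6.4 kcal/mol gives -28.9 kcal/mol, which is the value computed at B3LYP-D3(BJ)/def2-TZVP to the tenth. With the geometries unchanged, a better level, ωB97M-V/def2-TZVP, gives this step a reaction energy of -36.7 kcal/mol.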